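`COc1ccc([C:3]2=[CH:9][S:8][C@@H:4]2C)cc1>>COc1ccc(/[C:3]([CH:9]=[S:8])=[CH:4]\C)cc1`

`CCO[C:3]1=[CH:9][S:8][C@@H:4]1C>>CCO/[C:3]([CH:9]=[S:8])=[CH:4]\C`

The two reactions drawn here belong to one class: read from left to right, each is a four-electron ring opening of a 2H-thiete.

One group separates the two structures: the 4-methoxyphenyl member carries a 4-methoxyphenyl group on C3, bound through a ring carbon, and the ethoxy member carries an ethoxy group there, bound through its oxygen. The rest of the two reactants is identical. Each reactant is a four-membered ring of three carbons and one sulfur, with one double bond in it. Round the ring, C3 is double-bonded to C9, C9 carries a hydrogen and is singly bonded to S8, S8 is singly bonded to C4, and C4 is singly bonded back to C3. C4 carries a methyl group and a hydrogen and is a stereocentre.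

In both reactions S8-C4 breaks, and no new bond forms between atoms that were apart. S8-C9 rises to a double bond, C3-C4 rises to a double bond, and C9-C3 drops to a single bond. The changed group sits on C3, which neither gains nor loses a bond as drawn and stands next to C4, one end of the breaking bond. Each product is an open chain: C9 is double-bonded to S8 as a thioaldehyde end and is attached to C3, and C3 is double-bonded to C4, which keeps its methyl group.

The geometries come from the gas phase for both media; the kind of energy and the level stay the same throughout: electronic energy, at B3LYP-D3(BJ)/def2-SVP; for either member a barrier is the height above the reactant at its lowest located minimum; gaps of 1.0 kcal/mol or less are left uncalled.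

In the gas phase the barrier is 22.3 kcal/mol for the 4-methoxyphenyl member and 24.2 kcal/mol for the ethoxy member; the gap is 1.9 kcal/mol, and the lower barrier is the 4-methoxyphenyl member's.

In a conductor-like polarizable continuum model of acetonitrile one finds a barrier of 21.2 kcal/mol for the 4-methoxyphenyl member and of 23.0 kcal/mol for the ethoxy member: the 4-methoxyphenyl member has the lower barrier, by 1.8 kcal/mol.

The barriers move by -1.1 kcal/mol for the 4-methoxyphenyl member and by -1.2 kcal/mol for the ethoxy member between the gas phase and the conductor-like model of acetonitrile: the gap (the ethoxy member's barrier less the 4-methoxyphenyl member's) goes from +1.9 kcal/mol to +1.8 kcal/mol and so moves by 0.1 kcal/mol.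

With 114 pairs of 91 reactions of this class counted, 1.2 kcal/mol is the median size of a barrier's move and 0.4 kcal/mol that of a gap's; eight of ten gaps move by 0.9 kcal/mol or less; of the 72 pairs whose gap is called in the gas phase, the order in the conductor-like model of acetonitrile is the same in 67, the reverse in none and too close to call in 5; the count takes in this pair too.

Should a further pair of this class come up, take the gap in the gas phase as the estimate of the gap in the conductor-like model of acetonitrile, usually to within 0.9 kcal/mol; a single barrier is another matter: its median move, 1.2 kcal/mol, is at least twice the gap's, 0.4 kcal/mol; these numbers are on the change of medium alone, not on how true the continuum model is.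

For this pair the gap's move is 0.1 kcal/mol: within the 0.9 kcal/mol that covers eight cases of ten; the order of the two holds, with the 4-methoxyphenyl member the lower in the gas phase as in the conductor-like model of acetonitrile.

How often such an estimate holds was counted on some computed cases of the class; for further cases it may hold less often.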